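`O=[N+]([O-])c1ccc([N+:5](=[CH2:8])[CH-:7]/[CH:4]=[CH:2]\[CH3:9])cc1>>O=[N+]([O-])c1ccc([N:5]([CH3:8])/[CH:7]=[CH:4]\[CH:2]=[CH2:9])cc1`

`c1cncc([N+:5](=[CH2:8])[CH-:7]/[CH:4]=[CH:2]\[CH3:9])c1>>c1cncc([N:5]([CH3:8])/[CH:7]=[CH:4]\[CH:2]=[CH2:9])c1`

The two reactions shown share their class: either one, taken from left to right as drawn, is a [1,6] shift of hydrogen from a methyl group, cis to the dipole on the far carbon of the vinyl group, to the methylene end of a vinyl azomethine ylide, giving an N-methyl-1-aminodiene.

Same in the 4-nitrophenyl member and the 3-pyridyl member: the labelled skeleton, with C8 and C7 on N5, then C7 joined to C4, C4 to C2 and C2 to C9. On the left-hand side of each stands the vinyl azomethine ylide: N5 has the formal plus charge, C7 the formal minus charge, C8 is the methylene end, and C9 is the methyl group holding H9. On the right-hand side of each stands the aminodiene. The formal charges on N5 and C7 are gone, C8 is now a methyl group on N5, and C9 is the methylene end of the diene. The bonds, told once for both: H9-C8 forms and H9-C9 breaks. C9-C2 rises to a double bond, and C4-C7 rises to a double bond. C2-C4 drops to a single bond, and N5-C8 drops to a single bond. The one changed group is the ring on N5: 4-nitrophenyl in the 4-nitrophenyl member, 3-pyridyl in the 3-pyridyl member. On both sides it is bonded through a ring carbon to N5, an atom whose bond to C8 changes. C9 is four bonds from N5. In the 4-nitrophenyl member, the nitro group stands on the ring carbon opposite that attachment carbon. In the 3-pyridyl member, one ring carbon separates the ring nitrogen from the attachment carbon.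

Right-hand side less left-hand side, taken between the reactant and the product, each at its lowest located minimum: that is either member's reaction energy; reactants and products keep their gas-phase structures, and the solvent model is applied to these in a single-point calculation; lower means further towards the negative; at 1.0 kcal/mol or less apart, two reaction energies are too close to call; only the medium changes; the reaction energies stay electronic and at B3LYP-D3(BJ)/def2-SVP.

The 4-nitrophenyl member's reaction energy in the gas phase amounts to -30.3 kcal/mol, the 3-pyridyl member's to -26.1 kcal/mol; the 4-nitrophenyl member's reaction energy is the lower of the two, by 4.2 kcal/mol.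

In a conductor-like polarizable continuum model of toluene, -30.9 kcal/mol is computed as the reaction energy of the 4-nitrophenyl member, -26.4 kcal/mol as that of the 3-pyridyl member; the difference comes to 4.5 kcal/mol, and the lower value belongs to the 4-nitrophenyl member.

The difference, the 3-pyridyl member's reaction energy less the 4-nitrophenyl member's, is itself a reaction energy: that of a formal exchange, the 3-pyridyl member's reaction run forwards and the 4-nitrophenyl member's run backwards.

Putting the conductor-like model of toluene in place of the gas phase shifts the 4-nitrophenyl member's reaction energy by -0.6 kcal/mol and the 3-pyridyl member's by -0.3 kcal/mol: the difference goes from +4.2 kcal/mol to +4.5 kcal/mol, a change of 0.3 kcal/mol.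

For 58 counted pairs from 63 reactions of the class, signs aside, the median is 0.4 kcal/mol for a reaction energy's shift and 0.7 kcal/mol for a difference's change, and 1.0 kcal/mol bounds the change in eight pairs out of ten; a lower member is named in the gas phase in 51 pairs; in the conductor-like model of toluene that member stays lower in 51, gives way in none, and the call is too close in none; this pair is one of the pairs counted for the class.

For one more pair from the class, no correction is applied: the difference in the gas phase is taken over in the conductor-like model of toluene, and eight times out of ten that misses by 1.0 kcal/mol or less; the lower member stays the lower in 51 of 51 pairs that can be ranked; in this class one reaction energy alone shifts no more than a difference changes: 0.4 kcal/mol against 0.7 kcal/mol in the median; the 1.0 kcal/mol reflects how the differences scatter, not how accurate the continuum model is.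

Carried over unchanged, this pair's difference would be off by 0.3 kcal/mol, within the 1.0 kcal/mol allowed; and the 4-nitrophenyl member keeps the lower reaction energy from the gas phase to the conductor-like model of toluene.

How often such an estimate holds was counted on some computed cases of the class; for further cases it may hold less often.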